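`[Pd+:1]([c:4]1nc(cnc1)N[C@H](c1cc(ccc1)NC(=O)c1cncs1)C)(<-[OH:2][B-:5]1([c:3]2ccc(cc2)F)OCCO1)<-[P:6](C)(C)C`

Two aryl groups come first. The fluorophenyl ring sits on B5 through C3, and the pyrazinyl ring sits on Pd1 through C4. Here is the step: `[Pd+:1]([c:4]1nc(cnc1)N[C@H](c1cc(ccc1)NC(=O)c1cncs1)C)(<-[OH:2][B-:5]1([c:3]2ccc(cc2)F)OCCO1)<-[P:6](C)(C)C>>[Pd:1]([c:3]1ccc(cc1)F)(<-[P:6](C)(C)C)(<-[OH:2][B:5]1OCCO1)[c:4]1nc(N[C@@H](C)c2cc(ccc2)NC(=O)c2scnc2)cnc1`

In kind, the step is a transmetalation from boron to palladium. C3 leaves B5 for Pd1. Energies and geometries were taken from a neural network potential, OrbMol v2. I see O2 bridging Pd1 and B5, and B5 also carries the two oxygens of a five-membered glycol ring. P6 belongs to trimethylphosphine. C3 already touches Pd1 at the start, though the drawing shows no bond between the two. Only this step of the coupling was computed, starting from the bound boronate.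

The forecaster saw a zwitterion, with cationic palladium holding the electron-rich boronate through the hydroxyl bridge, and judged the step a mere shift within the ring of Pd1, O2, B5 and C3. The forecaster reasoned that the para fluorine withdrew through the sigma framework yet donated through the pi system, leaving C3 nucleophilic, while the glycol ring helped boron return to three-coordinate. In that view the main cost was stretching C3-B5 before Pd1-C3 had developed, tempered a little by placing the aryl opposite the strongly donating phosphine, though this last point was probably mistaken, since a strong donor weakens the bond forming opposite it. The forecaster took the electron-poor pyrazinyl as keeping palladium electrophilic and the remote amide side chain as a spectator. The reaction looked clearly downhill to the forecaster, as charge separation collapsed, a neutral boron ester formed and a strong palladium-aryl bond appeared. Part of that gain seemed lost, with the two carbon ligands side by side and the hydroxyl left as a weak dative ligand. For the saddle point the forecaster pictured an early-to-middle geometry, with Pd1-C3 only slightly longer than its final value.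

Now the calculation. The potential imitates ωB97M-V with def2-TZVPD. I check the geometry first. At the transition state C3 stands opposite P6, and O2 opposite C4. Pd1-C3 stands at 2.15 Å at the transition state, against 2.32 Å at the start and 2.04 Å at the end. The guess of 2.23 Å for the forming bond at the transition state was 0.08 Å too long. C3-B5 moves from 1.64 Å at the start to 2.00 Å at the saddle. The guess of 1.85 Å for the breaking bond at the saddle point was 0.15 Å too short. B5-O2 is 1.56 Å at the start, 1.47 Å in the transition state and 1.39 Å at the end. Pd1-C4 is 1.97 Å at the saddle point, against 1.97 Å at the start and 1.96 Å at the end. Pd1-P6 goes from 2.22 Å through 2.28 Å at the saddle to 2.34 Å. At the transition state the angle P6-Pd1-C3 is 174°, at the end 173°.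

Next come the energies. Barriers count from the starting form, in gas-phase electronic energy. The computation shows a saddle point 10.5 kcal/mol above the start. A single starting conformer lies behind the barrier. The guess for the barrier, 10.0 kcal/mol, ended up 0.5 kcal/mol too low. I also read off a barrier of 14.4 kcal/mol for the way back. Counted from the start, the final form is 3.9 kcal/mol lower. The guess of -16.0 kcal/mol for the end minus the start came out 12.1 kcal/mol too low.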